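How high is the barrier of this step, and how long are the two changing bonds at its transition state: `[nH]1ccc2c1ccc(c2)[C@]1(C[N:6](CC1)CCC[CH2:3][Br:7])C>>[nH]1c2c(cc1)cc(cc2)[C@@]1(CC[N+:6]2([CH2:3]CCC2)C1)C.[Br-:7]`?

Let us take it slowly, and begin with what the forecaster could see: the structures, the bonds that change, the level, the medium and what was asked. Every number of the calculation stayed hidden from it.

Read the drawing first. N6 carries a chain of four carbons that ends at C3, and C3 carries Br7. The product holds a new five-membered ring and a separate bromide ion. The step is a ring closure in which an amine expels bromide from its own chain.

The forecaster reasoned that a neutral molecule would give a cation and an anion here, and that in the gas phase only the attraction between the departing bromide and the developing ammonium would stabilize that separation. The forecaster concluded that this would make the barrier high. Several features should lower it again. The forecaster thought the nitrogen a fairly strong nucleophile and C3 an unhindered methylene. It judged bromide a good leaving group and a five-membered ring cheap to form. Against this, the forecaster argued that the chain would have to fold, and that the short tether would bend the nitrogen-carbon-bromine angle from linear at a small cost. The forecaster reasoned that substantial ionization would be needed before the charges paired up, so C3-Br7 should be well stretched at the saddle point. It expected N6-C3 to be well advanced there, since the ring constraint and the late character would pull the nitrogen in. The forecaster guessed a number for the barrier and a length for each bond from these points.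

Now to the calculation, and to your first question. Both energies and geometries stem from the neural network potential OrbMol v2. Values are gas-phase electronic energy, counted from the path's first minimum.

For this ring closure the calculation yields a barrier that comes to 24.6 kcal/mol. The blind forecast of 22.0 kcal/mol for the barrier was 2.6 kcal/mol too low. Across the step as a whole, the calculation records a reaction energy that comes to 1.0 kcal/mol between the minima at either end, where the products stay together as an ion pair. The barrier comes from one starting conformer.

Your second question concerns the two bonds. GFN2-xTB supplied the Wiberg bond orders. On that scale the computation shows N6-C3 with a bond order of 0.36 in the transition structure and C3-Br7 with a bond order of 0.53.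

Turn then to the lengths, taking the breaking bond on its own. Here the geometries give C3-Br7 of length 1.95 Å at the reactant end of the path and C3-Br7 at 2.51 Å at the saddle point. The guess of 2.60 Å for C3-Br7 was 0.09 Å too long. The forming bond appears with N6-C3 measuring 1.51 Å at the product end of the path and N6-C3 at 2.00 Å at the transition state. For this new bond, the guess of 2.05 Å for N6-C3 turned out 0.05 Å too long. The potential was trained to match ωB97M-V with def2-TZVPD. The reaction energy is uphill only because nothing solvates the ions in the gas phase: in a polar solvent such a ring closure runs downhill, to the ammonium salt.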